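A: In `C1CC([C:6]2=[CH:3][CH2:8]S[CH2:9]2)C1>>C1CC([c:6]2[cH:3][cH:8]s[cH:9]2)C1.[H][H]`, H9-H8 has to form, and H9-C9 and C8-H8 have to break. The step drawn here, read from left to right, is a loss of dihydrogen from a five-membered ring (a 1,4-elimination across the ring).

B: Where do the two departing hydrogens sit in the ring?

A: H8 sits on C8 and H9 on C9, and both of these carbons are bonded to the sulfur. The cyclobutyl group stays on C6 throughout.

B: And what do the drawn carbon bonds of the ring do?

A: As drawn, C6-C3 drops to a single bond, C3-C8 rises to a double bond, and C9-C6 rises to a double bond.

B: How high is the saddle point of this step? And how far does that figure move when the kind of energy or the level changes?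

A: We need the terms first: here the level is ωB97M-V/def2-TZVP//B3LYP-D3(BJ)/def2-SVP in the gas phase, energies are told in electronic energy and a barrier is measured from the reactant at its lowest located minimum, save where something else is named. The calculation finds for this step a barrier that comes to 65.1 kcal/mol in electronic energy above the reactant at its lowest located minimum at ωB97M-V/def2-TZVP//B3LYP-D3(BJ)/def2-SVP in the gas phase.

B: That is the bare electronic energy. Can you go through the other kinds, each as a barrier and then as a shift at the level of the geometries?

A: The step then has a barrier that comes to 60.4 kcal/mol in electronic energy with zero-point energy above the reactant at its lowest located minimum at ωB97M-V/def2-TZVP//B3LYP-D3(BJ)/def2-SVP in the gas phase. At B3LYP-D3(BJ)/def2-SVP in the gas phase, electronic energy with zero-point energy in place of electronic energy lowers the barrier, counted from the reactant at its lowest located minimum, by 4.7 kcal/mol.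

B: Enthalpy?

A: The computed step has a barrier that comes to 60.0 kcal/mol in enthalpy above the reactant at its lowest located minimum at ωB97M-V/def2-TZVP//B3LYP-D3(BJ)/def2-SVP in the gas phase. At B3LYP-D3(BJ)/def2-SVP in the gas phase, enthalpy in place of electronic energy lowers the barrier, counted from the reactant at its lowest located minimum, by 5.1 kcal/mol.

B: And free energy?

A: Here the step has a barrier that comes to 60.7 kcal/mol in free energy (harmonic, 1 atm) above the reactant at its lowest located minimum at ωB97M-V/def2-TZVP//B3LYP-D3(BJ)/def2-SVP in the gas phase. At B3LYP-D3(BJ)/def2-SVP in the gas phase, free energy (harmonic, 1 atm) in place of electronic energy lowers the barrier, counted from the reactant at its lowest located minimum, by 4.4 kcal/mol.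

B: What is the treatment of low modes after Grimme?

A: Each vibration's entropy is placed between that of a harmonic oscillator and that of a free rotor, the softer the vibration the closer to the rotor, while zero-point energy and enthalpy stay harmonic. With it the step has a barrier that comes to 60.8 kcal/mol in free energy (low modes after Grimme, 1 atm) above the reactant at its lowest located minimum at ωB97M-V/def2-TZVP//B3LYP-D3(BJ)/def2-SVP in the gas phase. At B3LYP-D3(BJ)/def2-SVP in the gas phase, free energy (low modes after Grimme, 1 atm) in place of electronic energy lowers the barrier, counted from the reactant at its lowest located minimum, by 4.3 kcal/mol.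

B: The standard state comes next. What does the harmonic treatment give?

A: The step has a barrier that comes to 60.7 kcal/mol in free energy (harmonic, 1 M) above the reactant at its lowest located minimum at ωB97M-V/def2-TZVP//B3LYP-D3(BJ)/def2-SVP in the gas phase. At B3LYP-D3(BJ)/def2-SVP in the gas phase, free energy (harmonic, 1 M) in place of electronic energy lowers the barrier, counted from the reactant at its lowest located minimum, by 4.4 kcal/mol.

B: And with the low modes after Grimme?

A: The step has a barrier that comes to 60.8 kcal/mol in free energy (low modes after Grimme, 1 M) above the reactant at its lowest located minimum at ωB97M-V/def2-TZVP//B3LYP-D3(BJ)/def2-SVP in the gas phase. At B3LYP-D3(BJ)/def2-SVP in the gas phase, free energy (low modes after Grimme, 1 M) in place of electronic energy lowers the barrier, counted from the reactant at its lowest located minimum, by 4.3 kcal/mol.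

B: Now keep the structures and change the level. What does each level give?

A: With the saddle point and the minima on both sides kept as optimised at B3LYP-D3(BJ)/def2-SVP, the barrier in electronic energy above the reactant at its lowest located minimum in the gas phase comes to 61.6 kcal/mol at B3LYP-D3(BJ)/def2-SVP, 68.7 kcal/mol at B3LYP/6-31G(d), 67.7 kcal/mol at M06-2X/6-311+G(d,p), 67.1 kcal/mol at ωB97X-D/def2-SVP and 65.1 kcal/mol at ωB97M-V/def2-TZVP.

B: Take them one at a time against the level of the geometries.

A: From B3LYP-D3(BJ)/def2-SVP to B3LYP/6-31G(d)//B3LYP-D3(BJ)/def2-SVP the barrier, counted from the reactant at its lowest located minimum, rises by 7.1 kcal/mol; both barriers are in electronic energy in the gas phase.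

B: The next one?

A: From B3LYP-D3(BJ)/def2-SVP to M06-2X/6-311+G(d,p)//B3LYP-D3(BJ)/def2-SVP the barrier, counted from the reactant at its lowest located minimum, rises by 6.1 kcal/mol; both barriers are in electronic energy in the gas phase.

B: And the remaining one?

A: From B3LYP-D3(BJ)/def2-SVP to ωB97X-D/def2-SVP//B3LYP-D3(BJ)/def2-SVP the barrier, counted from the reactant at its lowest located minimum, rises by 5.5 kcal/mol; both barriers are in electronic energy in the gas phase.

B: Where does the step lead, once the dihydrogen has left the ring?

A: The step shows a reaction energy of 15.0 kcal/mol in electronic energy between the minima at the two ends of the path at ωB97M-V/def2-TZVP//B3LYP-D3(BJ)/def2-SVP in the gas phase. The path shows a reaction energy of 14.9 kcal/mol in electronic energy between the minima at the two ends of the path at B3LYP-D3(BJ)/def2-SVP in the gas phase.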